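Notes to self, on this step: `C/[C:8](c1cccc(F)c1)=[S+:7]\[O-:6].FC(F)(F)[C:2]#[CH:3]>>C[C@:8]1(c2cccc(F)c2)[S:7][O:6][C:2](C(F)(F)F)=[CH:3]1`.

The forecaster pictured the sulfine as the three-atom unit of a five-atom ring closure, with the alkyne as the two-atom unit. As drawn, from left to right, this step is a 1,3-dipolar cycloaddition of a sulfine (a thiocarbonyl oxide) to an alkyne. To fix the names, partner A is `C/[C:8](=[S+:7]\[O-:6])c1cccc(F)c1`, which bears O6, S7 and C8, and partner B is `[CH:3]#[C:2]C(F)(F)F`, which bears C2 and C3.

What can be read straight off the drawing comes next. C8 carries a methyl group and a meta-fluorophenyl group. S7 stands between C8 and O6, with the formal positive charge on S7 and the formal negative charge on O6, and neither formal charge remains in the drawn product. C2 carries the trifluoromethyl group, while C3 is the alkyne end with the hydrogen. Two bonds form, C8-C3 and O6-C2, and the drawn product has a five-membered ring of C8, S7, O6, C2 and C3. As drawn, C8-S7 drops to a single bond and the triple bond C3-C2 ends as a double bond. C8 ends up bearing the methyl group, the aryl ring, S7 and C3.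

Now the forecaster's reasoning. The forecaster reasoned that C8 would be the more nucleophilic end, with the sulfine donating from its carbon-sulfur pi system. It reasoned that the alkyne would accept best at its terminal carbon C3. The forecaster thought the trifluoromethyl group on C2 would polarize the alkyne that way. The forecaster expected C8-C3 to be the shorter of the two forming bonds, and it argued that O6-C2 would lag. It reasoned that oxygen would be the less polarizable end. It thought that C2 would resist building negative character on a neighbouring oxygen.

For the height of the barrier, the forecaster judged an alkyne to be a poor partner next to an alkene. It reasoned that the strong triple bond would cost something, and it reasoned that bringing two molecules together would cost something too. It thought the trifluoromethyl group would help only modestly. The forecaster concluded that these costs would set the barrier. The forecaster expected a central transition state, midway between reactants and product in geometric progress.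

So, what does the calculation hold? It locates a saddle point with a single imaginary frequency of 438i cm-1. The path runs in one stage. Of the stretching of the two forming bonds in the imaginary mode, C8-C3 makes up 53%.

Take the carbon-carbon bond to begin with, where the optimised product has C8-C3 measuring 1.52 Å at the product end of the path. The saddle point has C8-C3 measuring 2.25 Å at the transition state, and the forecast of 2.22 Å for C8-C3 came out 0.03 Å too short, which counts as a hit.

On the oxygen side, the optimised product has O6-C2 measuring 1.35 Å at the product end of the path. The saddle point has O6-C2 measuring 2.09 Å at the transition state. The forecast of 2.45 Å for O6-C2 came out 0.36 Å too long. The guess that C8-C3 would be the shorter forming bond does not hold: O6-C2 is the shorter at the transition state.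

Lengths done, bonding comes next, and the bond orders are of Wiberg's kind, in the IAO basis and the charges are IAO charges, at B3LYP-D3(BJ)/def2-SVP. The bond order of C8-C3 at the transition state, 0.32, and that of O6-C2, 0.31, are about the same. Among the bonds already present in the reactants, the saddle point has a bond order of 1.26 for C8-S7 at the transition state, a bond order of 2.48 for C3-C2 and a bond order of 1.15 for S7-O6. C8-C3 stands at 31% of its change in bond order, and O6-C2 stands at 28% of its change in bond order. The two forming bonds have made 30% of their change in bond order on average. Where on the path does that put the saddle point? The blind forecast that the transition state would be central does not hold: this is an early transition state.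

Energies last, and the convention needs writing down: energies are given in free energy (harmonic, 1 M) at ωB97M-V/def2-TZVP//B3LYP-D3(BJ)/def2-SVP in the gas phase, unless something else is named, and a barrier is counted from the separated molecules. The step as a whole carries a reaction energy of -37.5 kcal/mol in free energy (harmonic, 1 M) between the separate, relaxed molecules of the two sides at ωB97M-V/def2-TZVP//B3LYP-D3(BJ)/def2-SVP in the gas phase.

Now split the saddle point into its two partners. The electronic distortion energy of partner B at B3LYP-D3(BJ)/def2-SVP in the gas phase, 10.0 kcal/mol, is smaller than that of partner A, 13.1 kcal/mol. Once distorted, the two partners meet with an electronic interaction energy of -12.5 kcal/mol between the two distorted partners at the transition state at B3LYP-D3(BJ)/def2-SVP in the gas phase. The climb itself, still in electronic energy, shows a 10.5 kcal/mol barrier in electronic energy above the separated molecules at B3LYP-D3(BJ)/def2-SVP in the gas phase.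

The barrier in free energy (harmonic, 1 M) above the separated molecules in the gas phase, always with the saddle point and the minima on both sides as optimised at B3LYP-D3(BJ)/def2-SVP, comes to 22.1 kcal/mol at B3LYP-D3(BJ)/def2-SVP, 30.0 kcal/mol at B3LYP/6-31G(d), 29.8 kcal/mol at B3LYP-D3(BJ)/def2-TZVP, 26.8 kcal/mol at ωB97X-D/def2-SVP and 31.0 kcal/mol at ωB97M-V/def2-TZVP. The blind forecast of 26.0 kcal/mol for the barrier in free energy (harmonic, 1 M) above the separated molecules at ωB97M-V/def2-TZVP//B3LYP-D3(BJ)/def2-SVP in the gas phase came out 5.0 kcal/mol too low.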